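`O=C1CC[N+:3](=[CH2:8])[N-:9]1.CO/[CH:2]=[CH:5]/C>>CO[C@@H:2]1[CH2:8][N:3]2CCC(=O)[N:9]2[C@H:5]1C`

`O=C1CC[N+:3](=[CH2:8])[N-:9]1.C/[CH:5]=[CH:2]/CO>>C[C@@H:5]1[N:9]2C(=O)CC[N:3]2[CH2:8][C@H:2]1CO`

The two reactions drawn here belong to one class: read from left to right, each is a 1,3-dipolar cycloaddition of an azomethine imine to an alkene.

The methoxy member and the hydroxymethyl member share one azomethine imine, built on a five-membered ring that holds a carbonyl group. N3 carries the positive formal charge and a double bond to C8, an exocyclic methylene carbon. N9 carries the negative formal charge and is bonded to N3 and to the carbonyl carbon. Each partner is an alkene with a double bond between C2 and C5 and a methyl group on C5. In both reactions, C8-C2 forms and N9-C5 forms. No bond breaks. C8-N3 drops to a single bond, and C2-C5 drops to a single bond. The one group that is changed sits on C2, an atom that acquires a new bond. In the methoxy member, the oxygen of a methoxy group is bonded directly to C2. In the hydroxymethyl member, a methylene carbon stands between C2 and the hydroxyl oxygen. Each product is bicyclic, with two five-membered rings. These rings share N3 and N9, and the new ring also holds C2, C8 and C5.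

Gaps of 1.0 kcal/mol or less are left uncalled; electronic energy and the gas phase apply to every barrier here; both levels use one set of geometries, optimised at B3LYP-D3(BJ)/def2-SVP; a barrier means, for both members, the height above the separated molecules. Each member's transition state is the endo one; the exo paths are not compared here. Endo and exo go by the alkene's methyl group here, and not by the group that is varied. At B3LYP-D3(BJ)/def2-SVP the barrier is 11.4 kcal/mol for the methoxy member and 5.2 kcal/mol for the hydroxymethyl member, a gap of 6.2 kcal/mol with the hydroxymethyl member as the lower. The barriers at B3LYP-D3(BJ)/def2-TZVP are 16.5 kcal/mol for the methoxy member and 11.1 kcal/mol for the hydroxymethyl member; the hydroxymethyl member's is the lower by 5.4 kcal/mol. Going from B3LYP-D3(BJ)/def2-SVP to B3LYP-D3(BJ)/def2-TZVP, the barrier of the methoxy member moves by +5.1 kcal/mol, that of the hydroxymethyl member by +5.9 kcal/mol: the gap (the hydroxymethyl member's barrier less the methoxy member's) goes from -6.2 kcal/mol to -5.4 kcal/mol and so moves by 0.8 kcal/mol. For the 105 pairs counted in this class, which 134 reactions make up, the sizes of the moves have these medians: 4.7 kcal/mol for a barrier, 0.4 kcal/mol for a gap; for eight of ten gaps the move is 0.8 kcal/mol or less; where the gap is called at B3LYP-D3(BJ)/def2-SVP, in 79 pairs, the order holds at B3LYP-D3(BJ)/def2-TZVP in 71, turns in 1 and is too close to call in 7; the class's count takes in this pair too. For a further pair of this class, the gap at B3LYP-D3(BJ)/def2-TZVP is estimated as the gap at B3LYP-D3(BJ)/def2-SVP, plus or minus 0.8 kcal/mol in eight cases of ten; against a gap's 0.4 kcal/mol, a barrier's own median move is 4.7 kcal/mol: twice as much or more; these numbers leave aside how near either level comes to the truth. This pair's own move of the gap, 0.8 kcal/mol, lies within the 0.8 kcal/mol that covers eight cases of ten; the pair's order holds: the hydroxymethyl member has the lower barrier at B3LYP-D3(BJ)/def2-SVP and at B3LYP-D3(BJ)/def2-TZVP.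

How often such an estimate holds was counted on some computed cases of the class; for further cases it may hold less often.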